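`O=[c:3]1[o:8][n:5][c:4](-[c:7]2ccccc2C2OCCO2)[o:2]1`

The reactant holds a five-membered ring with an exocyclic carbonyl group and an aryl substituent. C3 carries the carbonyl oxygen and stands between O2 and O8. N5 is bonded to O8 and to C4, and C4 carries the aryl group through C7. A dioxolane ring sits on the aryl carbon next to C7. The step as drawn is `O=[c:3]1[o:8][n:5][c:4](-[c:7]2ccccc2C2OCCO2)[o:2]1>>O=[C:3]=[O:8].c1cc[c:7]([N:5]=[C:4]=[O:2])c(C2OCCO2)c1`.

The step drawn here, read from left to right, is a loss of carbon dioxide from a dioxazolone to an isocyanate (the Lossen type).

Comparing the two sides, C7-N5 forms, while C7-C4, N5-O8 and C3-O2 break. C4-O2 rises to a double bond in the isocyanate, and O8-C3 rises to a double bond in carbon dioxide.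

The forecaster reasoned that the weak nitrogen-oxygen bond would set the height of the barrier. It thought that such a ring should decompose on mild heating. An aryl group should migrate readily, with C7 bridging between C4 and N5 through its pi system. The forecaster argued that a concerted migration must still pay for loosening three bonds at once. The forecaster expected the step to run downhill. It reasoned that the strong carbon-oxygen double bonds of carbon dioxide and the conjugated isocyanate should outweigh the lost ring with its weak nitrogen-oxygen single bond.

The level is ωB97M-V/def2-TZVP//B3LYP-D3(BJ)/def2-SVP in the gas phase and the energies are given in electronic energy, unless something else is named; a barrier is counted from the reactant at its lowest located minimum. For the saddle point of this step, the calculation gives a barrier of 43.0 kcal/mol in electronic energy above the reactant at its lowest located minimum at ωB97M-V/def2-TZVP//B3LYP-D3(BJ)/def2-SVP in the gas phase. The blind forecast of 32.0 kcal/mol for the barrier in electronic energy above the reactant at its lowest located minimum at ωB97M-V/def2-TZVP//B3LYP-D3(BJ)/def2-SVP in the gas phase came out 11.0 kcal/mol too low.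

The same saddle point carries other numbers in other kinds of energy. Zero-point energy enters with a barrier of 39.7 kcal/mol in electronic energy with zero-point energy above the reactant at its lowest located minimum at ωB97M-V/def2-TZVP//B3LYP-D3(BJ)/def2-SVP in the gas phase. Next comes a barrier of 40.5 kcal/mol in enthalpy above the reactant at its lowest located minimum at ωB97M-V/def2-TZVP//B3LYP-D3(BJ)/def2-SVP in the gas phase. The free energy stands at a barrier of 38.6 kcal/mol in free energy (harmonic, 1 atm) above the reactant at its lowest located minimum at ωB97M-V/def2-TZVP//B3LYP-D3(BJ)/def2-SVP in the gas phase. Going from electronic energy to free energy (harmonic, 1 atm) at B3LYP-D3(BJ)/def2-SVP in the gas phase lowers the barrier, counted from the reactant at its lowest located minimum, by 4.4 kcal/mol. A separate treatment of the low modes brings a barrier of 38.9 kcal/mol in free energy (low modes after Grimme, 1 atm) above the reactant at its lowest located minimum at ωB97M-V/def2-TZVP//B3LYP-D3(BJ)/def2-SVP in the gas phase.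

The standard state of a free energy for dissolved species is a concentration of a mole per litre, in place of a fixed pressure. On that footing the harmonic treatment has a barrier of 38.6 kcal/mol in free energy (harmonic, 1 M) above the reactant at its lowest located minimum at ωB97M-V/def2-TZVP//B3LYP-D3(BJ)/def2-SVP in the gas phase. The low-mode treatment has a barrier of 38.9 kcal/mol in free energy (low modes after Grimme, 1 M) above the reactant at its lowest located minimum at ωB97M-V/def2-TZVP//B3LYP-D3(BJ)/def2-SVP in the gas phase.

The step leads on to its products. The path closes on a reaction energy of -44.8 kcal/mol in electronic energy between the minima at the two ends of the path at ωB97M-V/def2-TZVP//B3LYP-D3(BJ)/def2-SVP in the gas phase. Beside it stands a reaction energy of -51.2 kcal/mol in electronic energy between the minima at the two ends of the path at B3LYP-D3(BJ)/def2-SVP in the gas phase. Next comes a reaction energy of -40.0 kcal/mol in electronic energy between the separate, relaxed molecules of the two sides at ωB97M-V/def2-TZVP//B3LYP-D3(BJ)/def2-SVP in the gas phase. The blind forecast of -58.0 kcal/mol for the reaction energy in electronic energy between the separate, relaxed molecules of the two sides at ωB97M-V/def2-TZVP//B3LYP-D3(BJ)/def2-SVP in the gas phase came out 18.0 kcal/mol too low.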